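`CC(=O)c1ccc([CH2:6][CH2:2][S@:7](C)=[O:5])cc1`

The bonds to track are H6-O5, H6-C6 and C2-S7, all in this drawing: `CC(=O)c1ccc([CH2:6][CH2:2][S@:7](C)=[O:5])cc1>>CC(=O)c1ccc([CH:6]=[CH2:2])cc1.C[S:7][OH:5]`. As drawn, from left to right, this step is a sulfoxide syn elimination.

Left side, one molecule: `CC(=O)c1ccc([CH2:6][CH2:2][S@:7](C)=[O:5])cc1`, a sulfoxide built on a benzene ring, with an acetyl group para to a two-carbon chain that ends at sulfur. In labels, C6 is the benzylic carbon, a methylene whose hydrogens include H6, and it carries the para-acetylphenyl ring. C2 is the second methylene, bearing only hydrogens apart from its links to C6 and S7. S7 is a stereocentre as drawn, carrying a methyl group and O5. H6 therefore starts on the carbon beta to sulfur.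

Right side, two molecules. One is `[CH2:2]=[CH:6]c1ccc(C(C)=O)cc1`, para-acetylstyrene, whose vinyl group is made of C6 and C2. The other is `CSO`, methanesulfenic acid, the sulfur fragment.

New on the product side is H6-O5, the oxygen-hydrogen bond of the acid. H6-C6 breaks, and C2-S7 breaks too: that carbon-sulfur bond was the only link between the two future molecules. C6-C2 rises to a double bond. The sulfur-oxygen link is drawn double on the left and single on the right. One bond forms and two break.

Energies, geometries and harmonic frequencies alike come from B3LYP-D3(BJ)/def2-SVP, gas phase; both reaction energies are taken between the separate, relaxed molecules of the two sides, the reactant side's energy being taken off the product side's; throughout this class one molecule becomes two. The correction of this step is -2.8 kcal/mol: its reaction energy is 10.9 kcal/mol in electronic energy and 8.1 kcal/mol with zero-point energy. Every vibration keeps some energy even at absolute zero, its zero-point energy, and the correction is the change of that energy; one molecule ends as two, so some vibrations have turned into free motion, and the product side holds less zero-point energy. For the 8,900 computed steps of whatever class in which one molecule becomes two, the largest with 27 non-hydrogen atoms, the middle one of the corrections is -3.7 kcal/mol; four in five stay between -5.0 kcal/mol and -2.4 kcal/mol; so the rule by the count of molecules reads, for a step of no known class: its electronic reaction energy less 3.7 kcal/mol, with 1.3 kcal/mol as the margin. Counting this class alone, 127 steps give a median correction of -2.9 kcal/mol, four in five between -3.2 kcal/mol and -2.5 kcal/mol; this step's own correction lies inside that range. Knowing the class sharpens the estimate: take 2.9 kcal/mol off the electronic reaction energy of a further step to reach the one with zero-point energy, margin 0.4 kcal/mol (how far that range reaches from its median: at least four in five of the counted steps stay within that margin); a margin here is on the correction alone, not on the reaction energy's own accuracy. For this step the estimate by the count of molecules is 7.2 kcal/mol, the computed value 8.1 kcal/mol: 0.9 kcal/mol away, inside the count's margin of 1.3 kcal/mol. The class's rule on this step: 10.9 kcal/mol less 2.9 kcal/mol gives 8.0 kcal/mol, which lies 0.1 kcal/mol from the computed 8.1 kcal/mol, inside the class's margin of 0.4 kcal/mol; here the class's rule comes nearer. Oxidised sulfur needs a larger basis than def2-SVP. B3LYP-D3(BJ)/def2-SVP puts this step's electronic reaction energy too low: on the same geometries ωB97M-V/def2-TZVP gives +18.3 kcal/mol.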